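`FC(F)(F)[C:1]#[N+:9][O-:7].C[C:2](C(F)(F)F)=[O:5]`

C1 and C2 each carry a trifluoromethyl group in the step as drawn, `FC(F)(F)[C:1]#[N+:9][O-:7].C[C:2](C(F)(F)F)=[O:5]>>C[C@:2]1(C(F)(F)F)[O:7][N:9]=[C:1](C(F)(F)F)[O:5]1`. Partner A is `[O-:7][N+:9]#[C:1]C(F)(F)F`, which bears C1, O7 and N9, and partner B is `C[C:2](=[O:5])C(F)(F)F`, which bears C2 and O5. In partner A, C1 is triply bonded to N9, and N9 carries O7; the formal positive charge stands on N9 and the formal negative charge on O7. In partner B, C2 holds a methyl group beside its trifluoromethyl group and has a double bond to O5.

The step drawn here, read from left to right, is a 1,3-dipolar cycloaddition of a nitrile oxide to a carbonyl group.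

Which bonds have to change? C1-O5 forms and O7-C2 forms, and these two new bonds close a ring of five atoms: C2, O7, N9, C1 and O5. O5-C2 drops to a single bond. C1-N9, drawn triple on the left, stands double in the ring. Do the two new bonds arrive in a single stage, and how far has each come at the transition state?

For the progress of each bond, by bond order is meant the Wiberg bond order in the IAO basis, by charge the IAO charge, at B3LYP-D3(BJ)/def2-SVP. In the calculation, along the path the bonds change in one stage. The saddle point has a single imaginary frequency of 427i cm-1, and its geometry shows 1.95 Å for C1-O5 and 2.16 Å for O7-C2 at the transition state.

Is one of the two new bonds further along than the other? C1-O5 has covered 30% of the way to its product bond order, and O7-C2 has covered 29% of the way to its product bond order. C1-O5 and O7-C2 are about equally far along at the transition state, with a synchronicity of 0.98 at the transition state.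

Where does this point lie between reactant and product? On average the two forming bonds stand at 29% of their change in bond order at the transition state, and this is an early transition state. Among the bonds already present, the optimised structure has C1-N9 with a bond order of 2.14 at the transition state, O5-C2 with a bond order of 1.57 and O7-N9 with a bond order of 1.37.

Which partner gives electrons to the other on the way to this point? Partner A has given up 0.05 e of charge at the transition state, and partner B has taken up 0.05 e of charge at the transition state. Between the frontier orbitals of the two molecules, the gap from the HOMO of partner A to the LUMO of partner B at B3LYP-D3(BJ)/def2-SVP, 6.7 eV, is smaller than the gap from the HOMO of partner B to the LUMO of partner A at B3LYP-D3(BJ)/def2-SVP, 7.0 eV.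

The energies come next, and the level is ωB97M-V/def2-TZVP//B3LYP-D3(BJ)/def2-SVP in the gas phase and the energies are given in free energy (low modes after Grimme, 1 M), unless something else is named; a barrier is counted from the separated molecules.

What does it cost to bend each partner into its shape at the saddle point? Here the electronic distortion energy of partner A at B3LYP-D3(BJ)/def2-SVP in the gas phase, 24.4 kcal/mol, is larger than that of partner B, 5.7 kcal/mol. Against these costs stands the attraction between the bent partners: the 24.4 kcal/mol of electronic energy to distort partner A, the 5.7 kcal/mol of electronic energy to distort partner B and the electronic interaction energy of -19.9 kcal/mol between them add up to the barrier of 10.2 kcal/mol in electronic energy above the separated molecules at B3LYP-D3(BJ)/def2-SVP in the gas phase.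

How high is the step in free energy? The calculation puts it at a barrier of 25.1 kcal/mol in free energy (low modes after Grimme, 1 M) above the separated molecules at ωB97M-V/def2-TZVP//B3LYP-D3(BJ)/def2-SVP in the gas phase.

And where does the step end, once the ring is closed? It ends with a reaction energy of -27.6 kcal/mol in free energy (low modes after Grimme, 1 M) between the separate, relaxed molecules of the two sides at ωB97M-V/def2-TZVP//B3LYP-D3(BJ)/def2-SVP in the gas phase.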